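`C[C:7](=[O:4])/[CH:6]=[C:9](/c1ccc(C(F)(F)F)cc1)[CH3:5]`

A methyl group and the carbonyl oxygen O4 sit on C7, while C9 carries the methyl carbon C5 and a phenyl ring with a trifluoromethyl group para to its point of attachment, in the reaction `C[C:7](=[O:4])/[CH:6]=[C:9](/c1ccc(C(F)(F)F)cc1)[CH3:5]>>C/[C:7]([OH:4])=[CH:6]/[C:9](c1ccc(C(F)(F)F)cc1)=[CH2:5]`. The step drawn here, read from left to right, is a [1,5] sigmatropic shift of hydrogen from a methyl group, cis to the carbonyl group, to the oxygen of an enone or enal, giving a dienol. Between C7 and C9 stands C6, which bears one hydrogen and is double-bonded to C9. In the reactant `C[C:7](=[O:4])/[CH:6]=[C:9](\[CH3:5])c1ccc(C(F)(F)F)cc1`, C5 carries three hydrogens, one of them named H5, and O4 carries none; these two atoms are the ends of the five-atom chain C5, C9, C6, C7, O4. The H5-C5 bond breaks and the H5-O4 bond forms, which carries H5 from one end of that chain to the other. Along the chain, C5-C9 rises to a double bond, C9-C6 drops to a single bond, C6-C7 rises to a double bond, and C7-O4 drops to a single bond. In the product `[CH2:5]=[C:9](/[CH:6]=[C:7](/C)[OH:4])c1ccc(C(F)(F)F)cc1`, C5 is a terminal methylene carbon with two hydrogens, O4 is a hydroxyl oxygen bearing the former H5, and the new double bonds C5-C9 and C6-C7 are joined through the single bond C9-C6. As drawn, O4 stands cis to C9 across C6-C7. Both barriers are electronic energies in the gas phase, counted from the reactant at its lowest located minimum, on geometries from B3LYP-D3(BJ)/def2-SVP. -0.3 kcal/mol: by so much this step's barrier moves from B3LYP/def2-SVP, 26.6 kcal/mol, to B3LYP-D3(BJ)/def2-SVP, 26.3 kcal/mol. The moves of 225 steps computed alike in its class have the median -0.3 kcal/mol; eight of ten are found in the span from -0.6 kcal/mol to +0.2 kcal/mol: this step lies inside that span. The class's median move is small, -0.3 kcal/mol, so it is the allowance that counts; for a next step computed alike, put the B3LYP-D3(BJ)/def2-SVP barrier at the B3LYP/def2-SVP barrier plus the class's median, allowance 0.5 kcal/mol: of the steps counted, eight of ten or more bear that out. If nothing is added, this step's barrier at B3LYP/def2-SVP is 0.3 kcal/mol off the one at B3LYP-D3(BJ)/def2-SVP; once the median is added the distance is 0.0 kcal/mol (the sum: 26.3 kcal/mol): within the allowance. The 225 steps counted include this step.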